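The bonds that have to be made and broken stand in the reaction as drawn: `CN1[CH2:1][CH:5]=[C:2](Br)[CH2:3]1>>Cn1[cH:1][cH:5][c:2](Br)[cH:3]1.[H][H]`. The step drawn here, read from left to right, is a loss of dihydrogen from a five-membered ring (a 1,4-elimination across the ring).

Which bonds are made and which are broken outright? H1-H3 forms. H1-C1 breaks, and C3-H3 breaks. One bond forms and two break, and the new molecule, dihydrogen, is built from the two hydrogens that leave the ring: H1 from C1 and H3 from C3.

What is the reactant? It is a five-membered ring of four carbons and one nitrogen, with one double bond drawn in it. Going round from the nitrogen, the ring runs through C1, C5, C2 and C3 and back to the nitrogen. The double bond lies between C5 and C2. C1 and C3 are methylene carbons, each with two hydrogens as drawn.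

What happens inside the ring? C5-C2 drops to a single bond. C1-C5 gains double-bond character, and C2-C3 gains double-bond character. The product ring carries these two double bonds in place of the one in the reactant. The five ring atoms stay joined in the same sequence, and C1 and C3 each keep one hydrogen.

What stands on and beside the carbons that give up hydrogen? The ring nitrogen bears a methyl group and is bonded to both C1 and C3, so these two carbons share one ring neighbour. Their other ring neighbours differ. C3 is joined to C2, which bears the bromine atom, and C1 is joined to C5, which bears a hydrogen. C1 and C3 themselves carry hydrogens and ring bonds alone. The methyl group and the bromine atom are still in place in the product, on the nitrogen and on C2.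

Where do the two hydrogens start from? H1 and H3 stand on C1 and C3, and in the reactant the path between those two carbons through the ring runs by way of the nitrogen on one side and by way of C5 and C2 on the other.

How high is the barrier of this step, and how far have H1-H3, H1-C1 and C3-H3 come at its saddle point?

Counted from the minimum at the reactant end of the path, the energies are electronic, at B3LYP-D3(BJ)/def2-SVP in the gas phase; how far a bond has come is measured by the share made of its change in Wiberg bond order from end to end of the path. The step has a barrier of 46.7 kcal/mol and a reaction energy of +4.2 kcal/mol. At the saddle point H1-H3 measures 1.11 Å (bond order 0.40), H1-C1 measures 1.51 Å (bond order 0.47) and C3-H3 measures 1.49 Å (bond order 0.48).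

On the mean the three forming and breaking bonds have come 46% of their way at the saddle point; the 128 steps of its class computed alike show a median of 47%, eight of ten between 45% and 55%: this step lies at the lower edge of that span, within a point of its end. These steps split at their median reaction energy, +10.1 kcal/mol: the less uphill half has its saddle points at a median of 45%, the other half at 48%: in this class the bonds have come less far at the saddle points of the less uphill steps; this step is of the less uphill half. Its class beside two others computed alike, in the order of their median reaction energies; each gives that median and the median of how far the bonds have come at the saddle points: an allylboration of an aldehyde, 67 steps: -36.4 kcal/mol, 38%; a Claisen-type [3,3]-sigmatropic rearrangement of an allyl vinyl or allyl aryl ether, sulfide or amine, 2,117 steps: -16.3 kcal/mol, 44%; this step's class, 128 steps: +10.1 kcal/mol, 47%. On a next step of this step's class allow for 8 points to either side of the class's median: eight of ten or more of its steps lie within that; less far the less uphill that next step is.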